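Study notes on one furan and four aldehydes, all in one reaction. On the furan `CO[c:7]1[cH:5][cH:4]o[cH:6]1` the methoxy group stands on C7, and C7 is bonded to C6 on one side and to C5 on the other. C6 and C4 are the two ring carbons joined to the ring oxygen, and C5 links C4 to C7. That puts the methoxy group directly next to C6 and one atom away from C4. This molecule is the same in all four members.

The aldehyde is where things vary. In the fluoro partner, labelled `FC[CH:1]=[O:3]`, C1 is the carbonyl carbon and O3 its oxygen, and C1 carries one hydrogen and one methylene. The varied group hangs on that methylene, one atom removed from C1 and two from O3. C1 and O3 carry the same direct neighbours in every member.

The whole reaction, drawn for the fluoro member: `CO[c:7]1[cH:5][cH:4]o[cH:6]1.FC[CH:1]=[O:3]>>CO[C:7]1=[CH:5][C@H:4]2O[C@@H:6]1[C@H:1](CF)[O:3]2`. The other three are drawn the same way with the group swapped. C6-C1 and C4-O3 are the two bonds that form, in the same step, and no bond is drawn as breaking. The drawing also asks for a reshuffle: C1-O3 drops to a single bond, C6-C7 and C5-C4 each drop to a single bond, and C7-C5 rises to a double bond. In the product, C6 and C4 each keep their hydrogen and are held by three bridges: the ring oxygen, C7 with C5, and C1 with O3. The two new bonds differ as drawn, carbon-carbon at C6 and carbon-oxygen at C4. The reacting atoms form a ring of six atoms at the transition state in every member.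

Now the four partners, in the order I want them: `O=CCF` for fluoro, `CN(C)C(=O)CC=O` for dimethylcarbamoyl, `O=CCc1cccc(Cl)c1` for 3-chlorophenyl and `O=CCC1OCCO1` for 1,3-dioxolan-2-yl. Grouping by the atom bonded to the methylene gives two sets. The fluoro member has a halogen there, and the other three have a carbon. That carbon differs among the three. In the dimethylcarbamoyl group it is double-bonded to oxygen and bonded to nitrogen. In the 3-chlorophenyl group it is a benzene ring carbon, with one ring carbon between it and the carbon bearing chlorine. In the 1,3-dioxolan-2-yl group it bears a hydrogen and two oxygens of a ring of five atoms.

Open questions for this set. How high is the barrier in each member, and how wide is the spread when the change stands one atom off the reacting carbon? Which other quantity shifts from member to member along with it?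

One convention for everything below: energies are given in electronic energy at ωB97M-V/def2-TZVP//B3LYP-D3(BJ)/def2-SVP in the gas phase and a barrier is counted from the separated molecules, unless something else is named.

Take the halogen partner on its own. The calculation gives a 15.2 kcal/mol barrier in electronic energy above the separated molecules at ωB97M-V/def2-TZVP//B3LYP-D3(BJ)/def2-SVP in the gas phase for the fluoro member. Among the members with carbon on the methylene, the barrier in electronic energy above the separated molecules at ωB97M-V/def2-TZVP//B3LYP-D3(BJ)/def2-SVP in the gas phase for the 3-chlorophenyl member, 17.7 kcal/mol, is higher than that for the dimethylcarbamoyl member, 16.2 kcal/mol. That leaves the 1,3-dioxolan-2-yl partner: the highest barrier in electronic energy above the separated molecules at ωB97M-V/def2-TZVP//B3LYP-D3(BJ)/def2-SVP in the gas phase in the series is 19.1 kcal/mol, for the 1,3-dioxolan-2-yl member. The series as a whole covers a range of 3.9 kcal/mol between the lowest and the highest value of the barrier in electronic energy above the separated molecules at ωB97M-V/def2-TZVP//B3LYP-D3(BJ)/def2-SVP in the gas phase in the series.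

Does the reaction energy shift along with the barrier? In rising order of the reaction energy in electronic energy between the separate, relaxed molecules of the two sides at ωB97M-V/def2-TZVP//B3LYP-D3(BJ)/def2-SVP in the gas phase: the fluoro member, -7.9 kcal/mol; the 3-chlorophenyl member, -6.2 kcal/mol, and the 1,3-dioxolan-2-yl member, -6.1 kcal/mol, and the dimethylcarbamoyl member, -5.3 kcal/mol, about the same.

On to the bonds. A second convention: bond orders are Wiberg bond orders in the IAO basis and charges are IAO charges, at B3LYP-D3(BJ)/def2-SVP.

Same ring, same two new bonds, four groups on the methylene. How evenly do C6-C1 and C4-O3 change on the way to the transition state? The optimised structures carry a synchronicity of 0.69 at the transition state of the fluoro member, alongside a synchronicity of 0.70 at the transition state of the dimethylcarbamoyl member. The remaining two carry a synchronicity of 0.71 at the transition state of the 3-chlorophenyl member and a synchronicity of 0.72 at the transition state of the 1,3-dioxolan-2-yl member.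

The carbon-carbon bond and the carbon-oxygen bond are of different kinds as drawn, and each member can be asked about them separately. Which of the two has come further at the saddle point? C6-C1 is further along than C4-O3 at the transition state of the fluoro member, and C6-C1 is further along than C4-O3 at the transition state of the dimethylcarbamoyl member. Likewise, C6-C1 is further along than C4-O3 at the transition state of the 3-chlorophenyl member, and at the transition state of the 1,3-dioxolan-2-yl member, C6-C1 is further along than C4-O3.

The varied group stands one atom away from the carbonyl carbon. The next thing to compare is the charge on that carbon. The transition states carry 0.13 e on C1 at the transition state of the fluoro member and 0.15 e on C1 at the transition state of the dimethylcarbamoyl member. Alongside these stand 0.15 e on C1 at the transition state of the 3-chlorophenyl member and 0.14 e on C1 at the transition state of the 1,3-dioxolan-2-yl member.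

Where on the path does the transition state stand in each member? For the first pair, the two forming bonds have made 50% of their change in bond order on average at the transition state of the fluoro member, and the two forming bonds have made 53% of their change in bond order on average at the transition state of the dimethylcarbamoyl member. For the second pair, the two forming bonds have made 54% of their change in bond order on average at the transition state of the 3-chlorophenyl member, and the two forming bonds have made 52% of their change in bond order on average at the transition state of the 1,3-dioxolan-2-yl member. In one line, the transition state is central in all four members.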